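`O=[C:4]([N:8]=[N+:5]=[N-:1])[C:9]1(C2OCCO2)CCC1>>[N:1]#[N:5].O=[C:4]=[N:8][C:9]1(C2OCCO2)CCC1`

`O=[C:4]([N:8]=[N+:5]=[N-:1])[C:9]1(c2cc(F)cc(F)c2)CCC1>>[N:1]#[N:5].O=[C:4]=[N:8][C:9]1(c2cc(F)cc(F)c2)CCC1`

Taken from left to right as drawn, each of the two reactions is a Curtius rearrangement.

The 1,3-dioxolan-2-yl member, drawn first, and the 3,5-difluorophenyl member, drawn second, share one set of reacting atoms. Each left-hand side is a single molecule built on a four-membered carbon ring. One ring carbon, C9, is bonded to the carbonyl carbon C4, and C4 carries the azide chain N8, N5, N1. Each right-hand side holds two molecules: dinitrogen, made of N1 and N5, and an isocyanate, in which N8 stands on C9 and C4 is bonded to N8 and to the carbonyl oxygen. In both reactions the right-hand side has the new bond C9-N8, and C9-C4 and N8-N5 are gone. C4-N8 rises to a double bond, and N5-N1, a double bond on the left-hand side, is a triple bond on the right-hand side. The one group that is changed sits on C9, an atom whose bonds change, on both sides of each reaction: its neighbour among the reacting atoms is C4 on the left-hand side and N8 on the right-hand side. In the 1,3-dioxolan-2-yl member, this group is a saturated ring, bonded to C9 through the carbon between its two oxygen atoms. In the 3,5-difluorophenyl member, it is a benzene ring bearing two fluorine atoms, bonded to C9 through the ring carbon between the positions next to those fluorine-bearing carbons.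

Reactants and products keep the structures optimised at B3LYP-D3(BJ)/def2-SVP, at whichever level their energy is computed; right-hand side less left-hand side, taken between the separate, relaxed molecules of the two sides: that is either member's reaction energy; lower means more negative or less positive, and a lower member is named only where the two differ by more than 1.0 kcal/mol; the four reaction energies are electronic energies, computed for the gas phase.

The reaction energies at M06-2X/def2-TZVP are -58.0 kcal/mol (the 1,3-dioxolan-2-yl member) and -52.7 kcal/mol (the 3,5-difluorophenyl member); the 1,3-dioxolan-2-yl member's reaction energy is the lower of the two, by 5.3 kcal/mol.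

At ωB97M-V/def2-TZVP the reaction energy of the 1,3-dioxolan-2-yl member is -58.1 kcal/mol and that of the 3,5-difluorophenyl member -53.1 kcal/mol: the 1,3-dioxolan-2-yl member is lower in reaction energy by 5.0 kcal/mol.

The difference, the 3,5-difluorophenyl member's reaction energy less the 1,3-dioxolan-2-yl member's, is itself a reaction energy: that of a formal exchange, the 3,5-difluorophenyl member's reaction run forwards and the 1,3-dioxolan-2-yl member's run backwards.

As the level changes, the 1,3-dioxolan-2-yl member's reaction energy shifts by -0.1 kcal/mol, the 3,5-difluorophenyl member's by -0.4 kcal/mol; the difference between the two changes by 0.3 kcal/mol, from +5.3 kcal/mol to +5.0 kcal/mol.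

Within the class (297 counted pairs from 203 reactions), the median shift of a reaction energy is 0.2 kcal/mol in size, the median change of a difference 0.1 kcal/mol; eight in ten differences change by 0.3 kcal/mol or less; 143 pairs can be ranked at M06-2X/def2-TZVP, and at ωB97M-V/def2-TZVP the ranking is unchanged in 138, reversed in none and lost, as too close, in 5; this pair was itself counted for the class.

On a further pair from this class, estimate the difference at ωB97M-V/def2-TZVP by the one at M06-2X/def2-TZVP; eight times out of ten the two lie within 0.3 kcal/mol; the lower member stays the lower in 138 of 143 pairs that can be ranked; one reaction energy alone shifts by 0.2 kcal/mol in the median, at least double the 0.1 kcal/mol of a difference; the 0.3 kcal/mol reflects how the differences scatter, not how accurate either level is.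

This pair: a change of 0.3 kcal/mol in the difference, within the 0.3 kcal/mol that covers eight pairs in ten; at M06-2X/def2-TZVP as at ωB97M-V/def2-TZVP, the lower reaction energy belongs to the 1,3-dioxolan-2-yl member.

How often such an estimate holds was counted on some computed cases of the class; for further cases it may hold less often.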